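How high is the barrier of the step `COC(=O)[C:3](C)=[N+:7]=[N-:6].CCC[C:4]#[N:2]>>CCC[C:4]1=[N:2][N:6]=[N:7][C@@:3]1(C)C(=O)OC`, and how far does that number differ from one level of theory to the next?

Two bonds have to be made: C3-C4 and N6-N2. No bond has to be broken outright. C3-N7, double in the diazo compound, drops to a single bond, and C4-N2, a triple bond in the cyano group, is drawn as a double bond in the product. C3 starts out with the methyl group and the ester group, and in the product it also holds N7 and C4. The atoms C3, C4, N2, N6 and N7 make up a drawn ring of five atoms. As drawn, from left to right, this step is a 1,3-dipolar cycloaddition of a diazo compound to a cyano group.

The saddle point and the minima on both sides were optimised at B3LYP-D3(BJ)/def2-SVP in the gas phase. At the saddle point the reacting atoms form a ring of five atoms, and the ester carbonyl group is s-trans to the reacting C3-N7 double bond. Every other level is a single point on those structures. That leaves three questions open. What barrier does the geometry's own level give? What do the two other levels give for this same saddle point? And how far does each of them stand from the geometry's own level?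

To begin with the convention: unless something else is named, barriers are counted from the separated molecules and given in electronic energy, in the gas phase, at B3LYP-D3(BJ)/def2-SVP. For this step the calculation gives a barrier of 20.7 kcal/mol in electronic energy above the separated molecules at B3LYP-D3(BJ)/def2-SVP in the gas phase. The next level, a different functional with a different basis set, comes to a barrier of 25.1 kcal/mol in electronic energy above the separated molecules at M06-2X/6-311+G(d,p)//B3LYP-D3(BJ)/def2-SVP in the gas phase. The remaining level arrives at a barrier of 24.4 kcal/mol in electronic energy above the separated molecules at ωB97M-V/def2-TZVP//B3LYP-D3(BJ)/def2-SVP in the gas phase.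

The other end of the path is the drawn product, with its ring closed, and the same levels can be asked about it. The geometry's own level assigns the step a reaction energy of -3.3 kcal/mol in electronic energy between the separate, relaxed molecules of the two sides at B3LYP-D3(BJ)/def2-SVP in the gas phase. The next single point assigns it a reaction energy of -3.5 kcal/mol in electronic energy between the separate, relaxed molecules of the two sides at M06-2X/6-311+G(d,p)//B3LYP-D3(BJ)/def2-SVP in the gas phase. The last one assigns it a reaction energy of -7.1 kcal/mol in electronic energy between the separate, relaxed molecules of the two sides at ωB97M-V/def2-TZVP//B3LYP-D3(BJ)/def2-SVP in the gas phase.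

That leaves the shifts of the barrier, taken in the same order of levels. For the saddle point of this step, in electronic energy in the gas phase, the change from B3LYP-D3(BJ)/def2-SVP to M06-2X/6-311+G(d,p)//B3LYP-D3(BJ)/def2-SVP raises the barrier, counted from the separated molecules, by 4.4 kcal/mol. For the same saddle point, in electronic energy in the gas phase, the change from B3LYP-D3(BJ)/def2-SVP to ωB97M-V/def2-TZVP//B3LYP-D3(BJ)/def2-SVP raises the barrier, counted from the separated molecules, by 3.7 kcal/mol.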